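`COC(=O)C[N:6]=[N+:5]=[N-:1].COC(=O)O[CH:9]=[CH2:3]`

Start with the ring of five reacting atoms at the saddle point: N6, N5, N1, C9 and C3. Where do these atoms come from? Here is the step as drawn: `COC(=O)C[N:6]=[N+:5]=[N-:1].COC(=O)O[CH:9]=[CH2:3]>>COC(=O)C[N:6]1[N:5]=[N:1][C@H:9](OC(=O)OC)[CH2:3]1`. As drawn, from left to right, this step is a 1,3-dipolar cycloaddition of an azide to an alkene.

Read the two sides with me. In the azide, N6 carries the methylene group with the ester on it, and N1 is the terminal nitrogen. In the alkene, C9 carries the carbonate oxygen and C3 is the bare methylene end. What must change? Two bonds form, N6-C3 and N1-C9. N6-N5 drops to a single bond, and so does C3-C9. The product holds a five-membered ring, with the ester-bearing chain on N6 and the carbonate on C9.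

The saddle point and the minima on both sides were optimised at B3LYP-D3(BJ)/def2-SVP, and every other level you meet now is a single point on those geometries. How high is the barrier at the level of the optimisation? What do the other levels give?

For the step in front of you, here the level is B3LYP-D3(BJ)/def2-SVP in the gas phase, energies are told in electronic energy and a barrier is measured from the separated molecules, save where something else is named. The climb comes out as a barrier of 14.0 kcal/mol at B3LYP-D3(BJ)/def2-SVP in the gas phase, in electronic energy, above the separated molecules. What about B3LYP-D3(BJ)/6-31G(d)? Its single point comes to a barrier of 13.1 kcal/mol at B3LYP-D3(BJ)/6-31G(d)//B3LYP-D3(BJ)/def2-SVP in the gas phase, in electronic energy, above the separated molecules. And M06-2X/def2-TZVP? There you get a barrier of 24.9 kcal/mol at M06-2X/def2-TZVP//B3LYP-D3(BJ)/def2-SVP in the gas phase, in electronic energy, above the separated molecules.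

Now the reaction energies, with the levels in that order. The step comes out with a -30.0 kcal/mol reaction energy at B3LYP-D3(BJ)/def2-SVP in the gas phase, in electronic energy, between the separate, relaxed molecules of the two sides. Next comes a -31.3 kcal/mol reaction energy at B3LYP-D3(BJ)/6-31G(d)//B3LYP-D3(BJ)/def2-SVP in the gas phase, in electronic energy, between the separate, relaxed molecules of the two sides. Last stands a -27.4 kcal/mol reaction energy at M06-2X/def2-TZVP//B3LYP-D3(BJ)/def2-SVP in the gas phase, in electronic energy, between the separate, relaxed molecules of the two sides.

How large are the shifts against the level of the optimisation? Take them in the same order. Going from B3LYP-D3(BJ)/def2-SVP to B3LYP-D3(BJ)/6-31G(d)//B3LYP-D3(BJ)/def2-SVP, in electronic energy in the gas phase, moves the barrier, counted from the separated molecules, by 0.9 kcal/mol: the two values count as about the same. For the second single point, going from B3LYP-D3(BJ)/def2-SVP to M06-2X/def2-TZVP//B3LYP-D3(BJ)/def2-SVP, in electronic energy in the gas phase, raises the barrier, counted from the separated molecules, by 10.9 kcal/mol.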